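The bonds to be made and broken are named by the labels of `C[C@:8]1([CH:1]=O)C[C@H:5]1[C:6]#N>>C[C:8]1=[CH:5]C1.N#[C:6][CH:1]=O`: C1-C6 is made, C8-C1 and C5-C6 are broken. In this step a carbon-carbon bond forms, two carbon-carbon bonds break and a carbon-carbon single bond becomes a double bond; the steps of its class, steps that start from one molecule, taken from two public data sets and computed anew, all share this pattern of bonds between the same elements. The class takes in which changing bonds share an atom and leaves out all else in a structure; in size the members go up to 10 non-hydrogen atoms.

What does the one starting molecule look like at these atoms? Its core is a three-membered carbon ring of C8, C5 and one methylene carbon. C8 carries a methyl group and a formyl group, whose carbon is C1, with a hydrogen and a doubly bonded oxygen. C5 carries a hydrogen and a cyano group, whose carbon is C6, triply bonded to nitrogen.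

How are the reacting atoms connected? They make a chain, with C1 on C8, C8 on C5 and C5 on C6. The new bond C1-C6 links the two ends of that chain. At the saddle point C1, C8, C5 and C6 form a ring of four atoms.

Which molecules come out? The ring product is `C[C:8]1=[CH:5]C1`. There C8-C5 rises to a double bond, and C8 bears the methyl group, C5 a hydrogen. The other product is `N#[C:6][CH:1]=O`, where the new bond C1-C6 gives C1 the cyano group beside its hydrogen and oxygen.

In this class one molecule passes through the saddle point; its barriers here are measured from the minimum at the reactant end of the path, at B3LYP-D3(BJ)/def2-SVP, gas phase, on that level's own geometries and harmonic frequencies. The zero-point energy is the vibrational energy left at absolute zero; the saddle point's share less the starting point's is added to the electronic barrier. With zero-point energy the barrier of this step reads 94.5 kcal/mol, in electronic energy 98.3 kcal/mol: they differ by the correction, -3.8 kcal/mol. -2.8 kcal/mol is the median correction over 406 of the class's steps, and -3.8 kcal/mol to -2.0 kcal/mol holds four in five of them; the step told here lies at the lower end of that range. To estimate a further step of this class, take 2.8 kcal/mol off its electronic barrier and expect to be within 1.0 kcal/mol, as for at least four in five counted steps. Here: 95.5 kcal/mol with the median correction, 94.5 kcal/mol by the calculation: 1.0 kcal/mol apart, inside the margin.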